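Notes to self on this one. Start at the reactant end of the path, before any bond has started to change. The molecule there is `O=[S:5]1(=O)[CH2:4][C:9](C(F)(F)F)=[CH:7][C@H:3]1c1ccccc1`. Walk round the ring from sulfur: S5 is bonded to C4, C4 to C9, C9 to C7, C7 to C3, and C3 back to S5. The ring is five-membered, with one sulfur and four carbons. S5 also carries two oxygens, each drawn with a double bond, and both stand outside the ring. C9-C7 is the ring's one carbon-carbon double bond. Now the groups. C4 is a methylene carbon with two hydrogens. C9 bears the trifluoromethyl group and has no hydrogen. C7 bears one hydrogen. C3 bears one hydrogen and the phenyl group, and it is the one stereocentre of the molecule as drawn.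

Written out with the same labels, the step is `O=[S:5]1(=O)[CH2:4][C:9](C(F)(F)F)=[CH:7][C@H:3]1c1ccccc1>>O=[S:5]=O.FC(F)(F)[C:9](=[CH2:4])/[CH:7]=[CH:3]/c1ccccc1`. The step drawn here, read from left to right, is a cheletropic loss of sulfur dioxide from a 3-sulfolene to a diene.

On the right stand two molecules: sulfur dioxide, `O=[S:5]=O`, and the diene, `[CH2:4]=[C:9](/[CH:7]=[CH:3]/c1ccccc1)C(F)(F)F`. Now the bookkeeping, bond by bond. C4-S5 breaks. C3-S5 breaks. Those are the two bonds that break, and both belong to S5, so sulfur leaves with its two oxygens as sulfur dioxide. No bond forms between atoms that were unbonded in the reactant. The other three changes are changes of order. C4-C9 rises to a double bond. C7-C3 rises to a double bond. C9-C7 drops to a single bond. The ring is gone, and C4, C9, C7 and C3 remain joined as an open chain of four carbons, with a double bond at each end of it and a single bond in the middle.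

The groups stay where they were. In the diene the trifluoromethyl group sits on C9, right beside the methylene end at C4. The phenyl group sits on C3, at the other end of the chain, and the C7-C3 double bond is drawn trans, with the phenyl group and C9 on opposite sides. The stereocentre at C3 is gone. So the two carbons that part from sulfur differ as drawn: C4 carries two hydrogens and has the trifluoromethyl carbon C9 as its neighbour, while C3 carries a hydrogen and the phenyl group and has C7 as its neighbour. How far have C4-S5 and C3-S5 come at the saddle point?

At B3LYP-D3(BJ)/def2-SVP in the gas phase: electronic energies, counted from the minimum at the reactant end of the path; a bond's progress is the share made of its change in Wiberg bond order between the path's two ends. 16.3 kcal/mol up to the saddle point, -2.9 kcal/mol from end to end of the path. The saddle point has C4-S5 at 2.18 Å (bond order 0.42) and C3-S5 at 2.49 Å (bond order 0.24). The 408 steps of its class, computed alike, have a median of 54% for how far the two breaking bonds have come at the saddle point, and eight of ten lie between 50% and 58%; here it is 55% on the mean: this step lies inside that span. These steps split at their median reaction energy, +1.1 kcal/mol: the half with the lower reaction energies has its saddle points at a median of 54%, the other half at 55%: within a point of each other: in this class the two halves do not part; this step is of the half with the lower reaction energies. Beside two other classes computed alike, from the most downhill on, each with its median reaction energy and the median of how far the bonds have come at its saddle points: a 1,3-dipolar cycloaddition of a nitrile oxide to an alkene, 1,461 steps: -34.6 kcal/mol, 26%; a 6 pi electrocyclic ring closure, 174 steps: -22.7 kcal/mol, 40%; this step's class, 408 steps: +1.1 kcal/mol, 54%. On a next step of this step's class allow for 4 points to either side of the class's median: eight of ten or more of its steps lie within that. On the same geometries the more reliable ωB97M-V/def2-TZVP gives this step a barrier of 30.4 kcal/mol and a reaction energy of +9.8 kcal/mol. In electronic energy the step is therefore uphill, not downhill. At ωB97M-V/def2-TZVP the median reaction energy for this step's class would be about +14 kcal/mol in place of +1.1 kcal/mol. At ωB97M-V/def2-TZVP the median reaction energy for the 1,3-dipolar cycloaddition of a nitrile oxide to an alkene would be about -45 kcal/mol in place of -34.6 kcal/mol.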